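`C[C:3]#[CH:2].C1CCC([S:1][OH:7])C1>>C/[CH:3]=[CH:2]/[S@:1](C1CCCC1)=[O:7]`

`C[C:3]#[CH:2].CC(C)(C)[S:1][OH:7]>>CC(C)(C)[S@:1](/[CH:2]=[CH:3]/C)=[O:7]`

Taken from left to right as drawn, the one reaction is a syn addition of a sulfenic acid to an alkyne over five centres, giving the vinyl sulfoxide and so is the other.

Both the cyclopentyl member and the tert-butyl member start from the same alkyne, propyne, in which C2 is the terminal carbon with its hydrogen and C3 carries the methyl group. The partner on each left-hand side is a sulfenic acid, with S1 bonded to O7 and O7 bonded to H7. Each right-hand side holds one molecule, the vinyl sulfoxide, in which S1 is bonded to C2 and the former H7 sits on C3. The changes between the two sides are the same in both reactions. C3-H7 forms, C2-S1 forms, and O7-H7 breaks. C3-C2, a triple bond on the left-hand side, is a double bond on the right-hand side. The sulfur-oxygen bond is drawn single on the left-hand side and double on the right-hand side. The one group that is changed is the group on S1: a five-membered carbon ring joined through one ring carbon in the cyclopentyl member, and a central carbon bearing three methyl groups in the tert-butyl member. On both sides of each reaction, this group sits directly on S1, an atom whose bonds change.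

Reactants and products keep their gas-phase structures, and the solvent model is applied to these in a single-point calculation; neither the kind of energy nor the level changes: each number is an electronic reaction energy at B3LYP-D3(BJ)/def2-SVP; right-hand side less left-hand side, taken between the separate, relaxed molecules of the two sides: that is either member's reaction energy; two reaction energies within 1.0 kcal/mol of each other are too close to call; otherwise the more negative one is named as the lower.

In the gas phase, -27.7 kcal/mol is computed as the reaction energy of the cyclopentyl member, -26.6 kcal/mol as that of the tert-butyl member, so that the cyclopentyl member lies 1.1 kcal/mol lower.

The cyclopentyl member has a reaction energy of -26.9 kcal/mol in a conductor-like polarizable continuum model of toluene, the tert-butyl member one of -25.9 kcal/mol, 1.0 kcal/mol from each other: no lower member is named.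

On paper, the tert-butyl member's reaction forwards and the cyclopentyl member's backwards add up to an exchange, whose energy is the tert-butyl member's reaction energy less the cyclopentyl member's.

From the gas phase to the conductor-like model of toluene, +0.8 kcal/mol is the shift of the cyclopentyl member's reaction energy and +0.7 kcal/mol that of the tert-butyl member's: the difference goes from +1.1 kcal/mol to +1.0 kcal/mol, a change of 0.1 kcal/mol.

Within the class (217 counted pairs from 172 reactions), the median sizes are 0.5 kcal/mol for the shift of a reaction energy and 0.3 kcal/mol for the change of a difference; in eight pairs out of ten the change stays at 0.5 kcal/mol or less; ranking is possible in the gas phase for 144 pairs: in the conductor-like model of toluene the ranking comes out the same in 137, opposite in none, too close to call in 7; this pair was itself counted.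

Given a further pair from this class, no correction is applied: the difference in the gas phase is taken over in the conductor-like model of toluene, and eight times out of ten that misses by 0.5 kcal/mol or less; the lower member stays the lower in 137 of 144 pairs that can be ranked; for a single reaction energy the median shift is 0.5 kcal/mol, above the difference's 0.3 kcal/mol yet under two times that; whether the continuum model is right in itself, these counts do not say.

Held against that rule, this pair's difference changes by 0.1 kcal/mol, within the rule's 0.5 kcal/mol; and a ranking is possible in the gas phase (the cyclopentyl member lower) but not in the conductor-like model of toluene.

How often such an estimate holds was counted on some computed cases of the class; for further cases it may hold less often.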